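The bonds to account for in `[O:5]([C:4](C)(C)[CH3:7])[C:6](N(c1nc2CCC[C@H](c2s1)OC)c1ncccn1)=[O:9]>>C1CC[C@H](c2sc(nc21)N([C:6](=[O:5])[OH:9])c1ncccn1)OC.[CH2:7]=[C:4](C)C` are three: O9-H7 forms, while O5-C4 and C7-H7 break. The drawing shows a loss of isobutene from a tert-butyl carbamate.

Look at the atoms around those bonds. C4 is the central carbon of the tert-butyl group, bonded to O5, to two methyl groups and to C7, and H7 is one of the hydrogens on C7. C6 is the carbamate carbon. It carries the carbonyl oxygen O9, the oxygen O5, and a nitrogen that also bears a pyrimidine ring and the thiazole ring of the bicycle. Reading across to the products, C6-O5 becomes double, C6-O9 turns into a single bond, and C4-C7 becomes a double bond in isobutene.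

That leaves plain questions for the saddle point. How stretched is O5-C4? Where does H7 stand between C7 and O9? How much double-bond character do C6-O5 and C4-C7 carry there?

For comparison, the reactant has O5-C4 at 1.47 Å at the reactant end of the path and C7-H7 at 1.09 Å at the path's reactant end, and the product has O9-H7 measuring 0.98 Å at the path's product end. The transition state shows lengths of 1.43 Å for O9-H7 and 2.26 Å for O5-C4 and 1.24 Å for C7-H7 at the saddle.

Now the bonds themselves, where GFN2-xTB yielded the Wiberg bond orders. For the carbon-oxygen bond that breaks, the calculation finds an O5-C4 bond order of 0.14 at the saddle. Around H7 the structure has a C7-H7 bond order of 0.55 and an O9-H7 bond order of 0.26. At the carbamate carbon there is a C6-O9 bond order of 1.46 and a C6-O5 bond order of 1.58. The alkene bond of the departing fragment comes in with a C4-C7 bond order of 1.37.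

How high is the climb, then? For the energies, values are gas-phase free energy (Grimme's treatment of low modes, 1 atm and 298 K), counted from the starting minimum. OrbMol v2 (a neural network potential) gave both energies and geometries. The potential stands in for ωB97M-V in def2-TZVPD. A small network taught on like steps at the potential's target DFT level adjusted the electronic energies and left the geometries unchanged. This step has an activation barrier of 36.6 kcal/mol. And where does it finish? The balance of the step is a reaction energy that comes to 10.0 kcal/mol between the two end minima, where the products remain together as one complex. A single starting conformer lies behind the barrier. The correction enters the electronic energy only, and the thermal terms are the potential's own.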